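Notes on one saddle point, for later: `CC[N:3]=[N+:7]=[N-:4].CC(=O)OC[C:2]#[C:9]C>>CC[n:3]1[n:7][n:4][c:9](C)[c:2]1COC(C)=O`.

Bonds to make: N3-C2 and N4-C9. N3 is the azide nitrogen carrying the ethyl group and N4 is the terminal azide nitrogen. C2 is the alkyne carbon carrying the methylene of the ester side chain, and C9 is the alkyne carbon carrying the methyl group. The drawing marks no bond as broken outright: N7-N4 and C2-C9 both stay as bonds between their atoms. The product has a five-membered ring. Going round it: N3, N7, N4, C9, C2.

The step drawn here, read from left to right, is a 1,3-dipolar cycloaddition of an azide to an alkyne.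

The saddle point and the minima on both sides were optimised at B3LYP-D3(BJ)/def2-SVP, in the gas phase. Every other level below is a single point on those geometries. Open questions for these notes: how high is the barrier, what is the reaction energy, and how far do those two numbers differ from level to level?

Unless something else is named, barriers are counted from the separated molecules and given in electronic energy, in the gas phase, at B3LYP-D3(BJ)/def2-SVP. The starting entry for this step is a barrier that comes to 12.5 kcal/mol above the separated molecules, in electronic energy at B3LYP-D3(BJ)/def2-SVP in the gas phase. Across the whole step, the calculation has a -77.5 kcal/mol reaction energy between the separate, relaxed molecules of the two sides, in electronic energy at B3LYP-D3(BJ)/def2-SVP in the gas phase.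

Now I keep the functional of the geometry's level and swap only the basis set. That single point has a barrier that comes to 17.2 kcal/mol above the separated molecules, in electronic energy at B3LYP-D3(BJ)/def2-TZVP//B3LYP-D3(BJ)/def2-SVP in the gas phase. In electronic energy in the gas phase, the change from B3LYP-D3(BJ)/def2-SVP to B3LYP-D3(BJ)/def2-TZVP//B3LYP-D3(BJ)/def2-SVP raises the barrier, counted from the separated molecules, by 4.7 kcal/mol. For the two sides of the step, note a -68.1 kcal/mol reaction energy between the separate, relaxed molecules of the two sides, in electronic energy at B3LYP-D3(BJ)/def2-TZVP//B3LYP-D3(BJ)/def2-SVP in the gas phase.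

Next, a different functional on that basis set. The step now carries a barrier that comes to 16.6 kcal/mol above the separated molecules, in electronic energy at PBE0-D3(BJ)/def2-TZVP//B3LYP-D3(BJ)/def2-SVP in the gas phase. In electronic energy in the gas phase, the change from B3LYP-D3(BJ)/def2-SVP to PBE0-D3(BJ)/def2-TZVP//B3LYP-D3(BJ)/def2-SVP raises the barrier, counted from the separated molecules, by 4.1 kcal/mol. The reaction side reads as a -78.6 kcal/mol reaction energy between the separate, relaxed molecules of the two sides, in electronic energy at PBE0-D3(BJ)/def2-TZVP//B3LYP-D3(BJ)/def2-SVP in the gas phase.

Then a pair: M06-2X/6-31G(d) and M06-2X/def2-TZVP share a functional and differ in basis set. The pair's opening member yields a barrier that comes to 16.4 kcal/mol above the separated molecules, in electronic energy at M06-2X/6-31G(d)//B3LYP-D3(BJ)/def2-SVP in the gas phase. In electronic energy in the gas phase, the change from B3LYP-D3(BJ)/def2-SVP to M06-2X/6-31G(d)//B3LYP-D3(BJ)/def2-SVP raises the barrier, counted from the separated molecules, by 3.9 kcal/mol. Its partner yields a barrier that comes to 21.3 kcal/mol above the separated molecules, in electronic energy at M06-2X/def2-TZVP//B3LYP-D3(BJ)/def2-SVP in the gas phase. In electronic energy in the gas phase, the change from B3LYP-D3(BJ)/def2-SVP to M06-2X/def2-TZVP//B3LYP-D3(BJ)/def2-SVP raises the barrier, counted from the separated molecules, by 8.8 kcal/mol. For the reaction, the pair has a -81.7 kcal/mol reaction energy between the separate, relaxed molecules of the two sides, in electronic energy at M06-2X/6-31G(d)//B3LYP-D3(BJ)/def2-SVP in the gas phase and a -72.5 kcal/mol reaction energy between the separate, relaxed molecules of the two sides, in electronic energy at M06-2X/def2-TZVP//B3LYP-D3(BJ)/def2-SVP in the gas phase.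

One functional remains to write down. With it the calculation has a barrier that comes to 18.5 kcal/mol above the separated molecules, in electronic energy at ωB97M-V/def2-TZVP//B3LYP-D3(BJ)/def2-SVP in the gas phase, alongside a -76.8 kcal/mol reaction energy between the separate, relaxed molecules of the two sides, in electronic energy at ωB97M-V/def2-TZVP//B3LYP-D3(BJ)/def2-SVP in the gas phase. In electronic energy in the gas phase, the change from B3LYP-D3(BJ)/def2-SVP to ωB97M-V/def2-TZVP//B3LYP-D3(BJ)/def2-SVP raises the barrier, counted from the separated molecules, by 6.0 kcal/mol.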